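`[RhH2+:1]<-1<-2(<-[P:3](C)(C)CC[P:6]1(C)C)(<-[OH:4]C)<-[CH2:7]=[CH:8]2c1c([NH2:5])c(=O)n(nc1C1CCCC1)C`

Begin with what stays the same on both sides of the step. The rhodium keeps its chelate through P3 and P6, the oxygen of the methanol stays on the metal, and the pyridazinone ring keeps its amino group at N5, its carbonyl group beside that, its methyl group on ring nitrogen and its cyclopentyl group. Hold those parts fixed in your mind and look at what is left: `[RhH2+:1]<-1<-2(<-[P:3](C)(C)CC[P:6]1(C)C)(<-[OH:4]C)<-[CH2:7]=[CH:8]2c1c([NH2:5])c(=O)n(nc1C1CCCC1)C>>[RhH+:1]<-1([C@@H:8](c2c(nn(c(c2[NH2:5])=O)C)C2CCCC2)[CH3:7])(<-[P:6](C)(C)CC[P:3]1(C)C)<-[OH:4]C`. A neural network potential named OrbMol v2 supplied energies and geometries. What sits on the metal? At the start Rh1 bears bis(dimethylphosphino)ethane and methanol. Beside these you find a pair of hydrides, H1 among them, and the vinyl group, held side-on through C7 and C8. C8 hangs on the ring carbon flanked by the amino-bearing carbon and the cyclopentyl-bearing carbon. The other hydride stays in place on Rh1 throughout. The drawing shows an insertion of an alkene into one rhodium-hydrogen bond of a cationic dihydride. Which atoms move? C7-H1 forms, and Rh1-H1 and Rh1-C7 pass into an agostic contact. On the far side of the step, the drawing puts C8 on Rh1 as an alkyl carbon, and C7 has become a methyl group carrying the former H1. What does that drawing hide? At the end H1 and C7 are held by Rh1 in an agostic contact, which the drawing omits. Must the alkene turn before H1 can travel? The alkene starts lined up with the bond from Rh1 to H1, so no turn is in the barrier.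

How far do the atoms travel? You read that at three points. What happens to H1 on the metal? Rh1-H1 measures 1.62 Å in the transition state, against 1.57 Å in the reactant form and 1.87 Å in the product form. And C7? At the transition state Rh1-C7 measures 2.24 Å; it is 2.26 Å in the reactant form and 2.34 Å in the product form. What of the new bond? C7-H1 is 1.18 Å in the product form. The saddle-point length of C7-H1 is left out, as the method fixes it less well. And the bond between the alkene carbons? C8-C7 is 1.38 Å in the reactant form, 1.42 Å at the transition state and 1.50 Å in the product form. Where does C8 go? Rh1-C8 is 2.19 Å in the transition state and 2.09 Å in the product form. What do the phosphorus atoms do? In the reactant form Rh1-P3 is 2.40 Å, at the transition state 2.34 Å, in the product form 2.23 Å. Rh1-P6 moves from 2.26 Å through 2.30 Å at the transition state to 2.35 Å. Does the methanol stay in touch with the amino group? The contact H4···N5 is 1.8 Å in the reactant form, 1.7 Å at the saddle and 1.7 Å in the product form.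

Now for the energies, and first where they come from. OrbMol v2 aims to copy ωB97M-V/def2-TZVPD; a small network taught at that level on similar steps corrected its electronic energies. The whole is a singly charged cation, computed without a counterion. The zero is the starting minimum, with gas-phase electronic energy. The step climbs a barrier of 4.0 kcal/mol. A single starting conformer stands behind the barrier. Counted from the start, the final form is 1.0 kcal/mol lower. Zero-point energy is missing from the electronic energies, and a hydrogen moves in this step. Forms with the ligands rearranged were not computed. Only this one step of the cycle was computed.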